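`C[c:11]1[n:6][n:7][cH:1][n:4][n:10]1.CS[CH:9]=[CH2:3]>>CS[C@H:9]1[C@:11]2(C)[N:6]=[N:7][C@@H:1]([N:4]=[N:10]2)[CH2:3]1`

`C[c:11]1[n:6][n:7][cH:1][n:4][n:10]1.C1CC1[CH:9]=[CH2:3]>>C[C@@:11]12[N:6]=[N:7][C@@H:1]([N:4]=[N:10]1)[CH2:3][C@H:9]2C1CC1`

As drawn, from left to right, either reaction is a Diels-Alder reaction of an azine with an alkene or allene.

Same in both: the azine, a methyl tetrazine, a six-membered ring of four nitrogens and two carbons. Ring carbon C11 carries the methyl group, ring carbon C1 a hydrogen. Also the same: the methylene end of the alkene, C3, double-bonded to C9. In the methylthio member and the cyclopropyl member alike, two bonds form, C11-C9 and C1-C3, so the alkene spans the azine ring from C11 across to C1. C9-C3 drops to a single bond. C11-N10, C11-N6, N4-C1 and N7-C1 each drop to a single bond, while N10-N4 and N6-N7 each rise to a double bond. Nothing is drawn as breaking. What differs is one group, and it sits directly on C9, an atom that gains a bond: in the methylthio member a sulfur carrying a methyl group, in the cyclopropyl member a cyclopropyl group attached through one of its ring carbons. Each product is a bicycle with bridgeheads C11 and C1, joined by three two-atom bridges: N6-N7, N10-N4 and C9-C3. C11 keeps its methyl group, and C9 keeps the group that differs.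

Every barrier below is computed at B3LYP-D3(BJ)/def2-SVP in the gas phase; for either member a barrier is the height above the separated molecules; which barrier is the lower is said only for gaps over 1.0 kcal/mol; no structure is optimised anew for the other kind of energy: geometries and harmonic frequencies are those of B3LYP-D3(BJ)/def2-SVP; the free energies are for 298.15 K, each molecule taken as an ideal gas at 1 atm; at the saddle point the two molecules move as one: of two molecules' translation and rotation only one molecule's is left, and the free energy counts that loss where the electronic energy does not.

The methylthio member comes to a barrier of 8.7 kcal/mol in electronic energy, the cyclopropyl member to one of 10.0 kcal/mol; the methylthio member's is the lower by 1.3 kcal/mol.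

For the methylthio member the barrier in free energy is 25.5 kcal/mol, for the cyclopropyl member it is 26.5 kcal/mol; at 1.0 kcal/mol apart the two are too close to call.

Going from electronic energy to free energy, the barrier of the methylthio member moves by +16.8 kcal/mol, that of the cyclopropyl member by +16.5 kcal/mol; the cyclopropyl member's barrier less the methylthio member's makes a gap of +1.3 kcal/mol before the change and of +1.0 kcal/mol after, a move of 0.3 kcal/mol.

For the 319 pairs counted in this class, which 277 reactions make up, barriers move by 15.9 kcal/mol in the median, gaps by 0.6 kcal/mol, each taken without its sign; in eight of ten pairs the gap moves by 1.1 kcal/mol at most; the order that is called in electronic energy, in 193 pairs, stands in free energy in 157, is turned round in none and is too close to call in 36; the class's count takes in this pair too.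

Should a further pair of this class come up, the estimate of the gap in free energy is the gap in electronic energy, to within 1.1 kcal/mol in eight cases of ten; a barrier by itself moves by 15.9 kcal/mol in the median, at least twice as far as a gap (0.6 kcal/mol); how true the harmonic treatment is lies outside these numbers.

The gap of this pair moves by 0.3 kcal/mol, which lies within the 1.1 kcal/mol that covers eight cases of ten; the pair's order, called in electronic energy, comes too close to call in free energy.

How often such an estimate holds was counted on some computed cases of the class; for further cases it may hold less often.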